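Start with the groups on the ring in `C[C:5](=O)[C@:1]1(C)[CH:2]=[CH:9][C:4](Cl)=[CH:6]1>>C[C:5](=O)[C@@H:6]1[C:1](C)=[CH:2][CH:9]=[C:4]1Cl`.

The step drawn here, read from left to right, is a [1,5]-sigmatropic shift of an acyl group around a cyclopentadiene ring.

The ring of the reactant has five carbons: C1, C2, C9, C4 and C6. C1 is the saturated ring carbon, the one ring atom with four single bonds. It carries a methyl group and an acetyl group, and the carbonyl carbon of that acetyl group is C5. On one side of C1 stands C6, a ring carbon with one hydrogen, joined by a double bond to C4. C4 carries the chlorine. On the other side of C1 stands C2, which has one hydrogen and is joined by a double bond to C9, also with one hydrogen. A single bond joins C9 to C4, and this links the two double bonds into the diene. C5 has its carbonyl oxygen and its own methyl group, and neither of these changes its bonds in the step as drawn.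

C5 is bonded to C1 in the reactant and to C6 in the product: C5-C1 breaks and C5-C6 forms. Four ring bonds change with them. C1-C2 rises to a double bond and C4-C9 rises to a double bond, while C6-C4 drops to a single bond and C9-C2 drops to a single bond. No hydrogen changes its carbon.

The product is a new cyclopentadiene. Its saturated ring carbon is C6, which now bears the acetyl group and its hydrogen, and C1 now bears the methyl group alone. C1 is the stereocentre of the reactant as drawn, and C6 is the stereocentre of the product.

B3LYP-D3(BJ)/def2-SVP, gas phase, for energies, geometries and harmonic frequencies alike; in this class one molecule passes through the saddle point, and both barriers count from the reactant at its lowest located minimum.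

Zero-point energy is what a molecule's vibrations keep at absolute zero; a barrier takes in its change from starting point to saddle point.

A correction of -0.8 kcal/mol leads from 19.2 kcal/mol in electronic energy to 18.4 kcal/mol with zero-point energy.

145 reactions counted for the class: a median correction of -1.0 kcal/mol, four in five between -1.5 kcal/mol and -0.8 kcal/mol.

Taking 1.0 kcal/mol off the electronic barrier of each of these reactions gave the one with zero-point energy to within 0.5 kcal/mol in at least four cases in five: the margin to keep.

Here: 18.2 kcal/mol with the median correction, 18.4 kcal/mol by the calculation: 0.2 kcal/mol apart, inside the margin.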